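Let us start at the reactant end of the path, with the two molecules exactly as they are drawn. Here is the whole reaction: `O=[C:8]=[C:1](F)F.FC(F)(F)[C:2]#[C:4]Cc1ccccc1>>O=[C:8]1[C:1](F)(F)[C:2](C(F)(F)F)=[C:4]1Cc1ccccc1`. As drawn, from left to right, this step is a [2+2] cycloaddition of a ketene with an alkyne to a cyclobutenone.

Take the ketene, `O=[C:8]=[C:1](F)F`. You see a chain of three heavy atoms: the oxygen, then C8, then C1, with a double bond on each side of C8. C1 carries two fluorines. Now take the alkyne, `FC(F)(F)[C:2]#[C:4]Cc1ccccc1`. C2 and C4 share a triple bond. C2 carries the trifluoromethyl group, and C4 carries a methylene group that leads on to a phenyl ring.

What has to change? Compare the two sides of the reaction and you can read it off. Two bonds form: C1-C2 and C8-C4. C1-C8 drops to a single bond. C4-C2, drawn triple on the left, is drawn double on the right. The product, `O=[C:8]1[C:4](Cc2ccccc2)=[C:2](C(F)(F)F)[C:1]1(F)F`, holds a four-membered ring. Walk around that ring with me: C8, C1, C2, C4, and back to C8. C1 keeps both fluorines, C8 keeps its oxygen, the trifluoromethyl group stays on C2, and the methylene group stays on C4.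

So you have two new bonds to watch, and the calculation lets you trace them along the path from this reactant end. A word on the terms we use from here on. The setting, unless another is named: electronic energy, B3LYP-D3(BJ)/def2-SVP, the gas phase, with a barrier measured from the complex of the two partners. Charges are IAO charges and bond orders are Wiberg bond orders in the IAO basis.

Now put your eye on two pairs of atoms, C1 with C2 and C8 with C4. The point at 1% of the stretch of the path in which the bonds change has an electronic energy at B3LYP-D3(BJ)/def2-SVP in the gas phase of 9.0 kcal/mol above the complex of the two partners, with 2.89 Å for C1-C2 (bond order 0.02), 2.39 Å for C8-C4 (0.09).

Where does the transition state lie on this path? The transition state comes at 15% of the stretch of the path in which the bonds change. How high is it? The calculation finds a barrier that comes to 13.5 kcal/mol above the complex of the two partners, in electronic energy at B3LYP-D3(BJ)/def2-SVP in the gas phase. Beside it stands a barrier that comes to 15.7 kcal/mol above the complex of the two partners, in electronic energy at ωB97M-V/def2-TZVP//B3LYP-D3(BJ)/def2-SVP in the gas phase. And how far have the bond changes come there? Judged by how far the bond changes have come at the transition state, 23% on average (under 40% early, over 60% late), the transition state is early; the per cent of the stretch says where it lies on the way, which is another measure. Which of the two new bonds has come further at that point? At the transition state, C1-C2 is less advanced than C8-C4.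

Now you can take the whole route. Do C1-C2 and C8-C4 change together, or one after the other? Along the path C1-C2 lags behind C8-C4. Where does each of them reach its halfway mark? C8-C4 is half changed at 18% of the stretch of the path in which the bonds change, and C1-C2 is half changed at 66% of that stretch. The path runs in two stages through a single transition state, with no minimum between them.

Look once more at C1 with C2 and C8 with C4. The point at 100% of the stretch of the path in which the bonds change has an electronic energy at B3LYP-D3(BJ)/def2-SVP in the gas phase of 27.3 kcal/mol below the complex of the two partners, with 1.63 Å for C1-C2 (bond order 0.89), 1.49 Å for C8-C4 (0.96). The point at 100% of that stretch is not the path's end: its energy stands 38.9 kcal/mol above the minimum at the product end of the path. For the whole step you have a reaction energy that comes to -66.2 kcal/mol between the minima at the two ends of the path, in electronic energy at B3LYP-D3(BJ)/def2-SVP in the gas phase.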